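What happens to the atoms in this step, and how far apart do two calculations put its barrier?

Let us take it slowly and begin with the drawing: `C[Si](C)(C)O/[C:2](=[CH:5]/[O:7][C:8](C)=O)[C:4](C)=[O:6]>>C[Si](C)(C)O/[C:2]([CH:5]=[O:7])=[C:4](\C)[O:6][C:8](C)=O`.

The step drawn here, read from left to right, is a 1,5-shift of an acyl group between the two oxygens of an enol ester of a 1,3-dicarbonyl compound.

The reactant has a carbon-carbon double bond between C2 and C5. C2 carries the trimethylsilyloxy group and, as its third neighbour, C4. C4 is a ketone carbon: it bears a methyl group and is doubly bonded to O6. C5 bears one hydrogen and O7, and O7 is the oxygen that carries the acyl group. That acyl group is an acetyl group, with C8 as its carbonyl carbon, a methyl group on C8, and a carbonyl oxygen that keeps its double bond on both sides of the arrow.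

O6 and O7 are the two oxygens named in the class. Between them runs the chain O7, C5, C2, C4, O6, five atoms long. C8 is joined to one end of that chain in the reactant and to the other end in the product.

Now the bonds. O6-C8 forms, and O7-C8 breaks. Along the chain, C4-C2 rises to a double bond and C5-O7 rises to a double bond, while O6-C4 drops to a single bond and C2-C5 drops to a single bond. The trimethylsilyloxy group stays on C2, and none of its bonds changes.

What is new in the product is an aldehyde group at C5 and an enol ester at C4, whose oxygen O6 now bears the acetyl group.

Geometries from B3LYP-D3(BJ)/def2-SVP; on them electronic energies in the gas phase, barriers from the reactant at its lowest located minimum.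

-2.7 kcal/mol: by so much this step's barrier moves from B3LYP/def2-SVP, 21.3 kcal/mol, to B3LYP-D3(BJ)/def2-SVP, 18.6 kcal/mol.

In its class, 160 steps computed alike, the same change comes to -0.1 kcal/mol in the median and to between -1.7 kcal/mol and +0.3 kcal/mol in eight of ten: this step lies under the lower end of that span.

Between B3LYP/def2-SVP and B3LYP-D3(BJ)/def2-SVP the class's median move is small, -0.1 kcal/mol: on a next step of this class computed alike it is the allowance that counts: 1.6 kcal/mol around the barrier at B3LYP/def2-SVP with the median added, as in eight of ten or more of these steps.

For this step the sum is 21.2 kcal/mol and the barrier at B3LYP-D3(BJ)/def2-SVP 18.6 kcal/mol: 2.6 kcal/mol apart, outside the allowance.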